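Student: If I swap the hydrogen on the carbonyl carbon for an amino group, what does that do to the barrier of this rearrangement?

Tutor: Start with what the drawings tell you. The amino member is `C[C:9](C)([O:8]O)[C:1](N)=[O:4]` and the hydrogen member is `C[C:9](C)([O:8]O)[CH:1]=[O:4]`. In both, C9 is a quaternary carbon that carries two methyl groups, the hydroperoxy oxygen O8 and the carbonyl carbon C1. C1 is double-bonded to O4 and bears the one group that varies. That group therefore sits directly on a reacting atom. The step itself reads `C[C:9](C)([O:8]O)[C:1](N)=[O:4]>>C[C:9]1(C)[O:4][C@:1]1(N)[O:8]O` for the amino member. C1-O8 forms, C9-O4 forms, and C9-O8 breaks. The product has a three-membered ring made of C9, O4 and C1, with the hydroperoxy group now on C1.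

A forecaster who saw only the structures weighed two effects of the amino group against each other. The forecaster reasoned that donation from the nitrogen lone pair should make O4 a better nucleophile toward C9. It reasoned that the same donation should make C1 a poor acceptor for O8, and that the stabilisation of the amide would be sacrificed as C1 becomes tetrahedral. The forecaster judged the second effect to be the weightier one. It expected the hydrogen member to have the lower barrier, by a moderate margin.

Before any energy, the convention: what follows is electronic energy at ωB97M-V/def2-TZVP on geometries from B3LYP-D3(BJ)/def2-SVP in the gas phase wherever nothing else is named, with each barrier counted from the minimum at the reactant end of the path. On the order of the two members, the blind forecast that the hydrogen member would have the lower barrier holds: the barrier in electronic energy above the minimum at the reactant end of the path at ωB97M-V/def2-TZVP//B3LYP-D3(BJ)/def2-SVP in the gas phase for the amino member, 71.7 kcal/mol, is higher than that for the hydrogen member, 61.5 kcal/mol. Put as a difference, the barrier in electronic energy above the minimum at the reactant end of the path at ωB97M-V/def2-TZVP//B3LYP-D3(BJ)/def2-SVP in the gas phase of the amino member lies 10.2 kcal/mol above that of the hydrogen member. The blind forecast of 4.0 kcal/mol for the gap by which the hydrogen member would lie below the other, both barriers taken in electronic energy above the minimum at the reactant end of the path at ωB97M-V/def2-TZVP//B3LYP-D3(BJ)/def2-SVP in the gas phase, came out 6.2 kcal/mol too small.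

Now look at each transition state, where the reacting atoms form a ring of four atoms. A note on the quantities: the charges are IAO charges and the bond orders are of Wiberg's kind, in the IAO basis, at B3LYP-D3(BJ)/def2-SVP. The varied group stands on C1. The bond to ask about at that atom is C1-O8, and at the transition state of the amino member, C1-O8 is further along than C9-O4. For the departing oxygen, at the transition state of the amino member, C9-O4 is less advanced than C9-O8. Turning to the other member, C1-O8 is further along than C9-O4 at the transition state of the hydrogen member, and C9-O8 is further along than C9-O4 at the transition state of the hydrogen member. As for the position along the path, the transition state is late in both members.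

The charges come next, starting at the substituted carbon: the charge on C1 at the transition state of the hydrogen member, 0.28 e, is more negative than that at the transition state of the amino member, 0.48 e. On the migrating oxygen, the charge on O8 at the transition state of the hydrogen member, -0.24 e, is more positive than that at the transition state of the amino member, -0.28 e. For the remaining descriptors, the two members are about the same in the mean share of their change in bond order that the three forming and breaking bonds have made, the charge on O4, the charge on C9 and the synchronicity, all at the transition state.

Finally, where the step ends: the reaction energy in electronic energy between the minima at the two ends of the path at ωB97M-V/def2-TZVP//B3LYP-D3(BJ)/def2-SVP in the gas phase for the hydrogen member, 18.6 kcal/mol, is lower than that for the amino member, 34.2 kcal/mol.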